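Let us start with what is drawn on the board, `CN(C)/[CH:8]=[CH:1]\[O:7][CH2:5]/[CH:4]=[CH:3]/C`. C8 carries the dimethylamino group and is doubly bonded to C1, which is bonded to O7. O7 is bonded to the methylene C5, and C5 leads on to the C4 and C3 alkene, with a methyl group on C3. On the way to `CN(C)[C@@H:8]([C@H:3](C)[CH:4]=[CH2:5])[CH:1]=[O:7]`, C8-C3 forms and O7-C5 breaks. C1-O7 rises to a double bond, C5-C4 rises to a double bond, C8-C1 drops to a single bond, and C4-C3 drops to a single bond. The reacting atoms form a ring of six atoms at the transition state, and its shape is a boat.

What would one say with no computer at hand? The forecaster reasoned that the amino lone pair would feed the forming bond and steady positive character on the vinyl fragment. It expected this to bring the barrier below that of an unsubstituted parent. The forecaster argued that the boat would push the groups on C3 and C8 toward each other and eclipse the two fragments, so that a penalty against a chair should be added back. For the reaction energy, the forecaster thought that the trade for a carbon-carbon single bond and a strong carbonyl would release energy. It expected the release to be trimmed by the loss of the amino conjugation and by the two adjacent substituted stereocentres.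

Now we need a convention: barriers are counted from the reactant at its lowest located minimum; unless something else is named they are given in electronic energy, in the gas phase, at ωB97M-V/def2-TZVP//B3LYP-D3(BJ)/def2-SVP. For this saddle point we write down a barrier in electronic energy above the reactant at its lowest located minimum at ωB97M-V/def2-TZVP//B3LYP-D3(BJ)/def2-SVP in the gas phase that comes to 32.5 kcal/mol. The blind forecast of 29.0 kcal/mol for the barrier in electronic energy above the reactant at its lowest located minimum at ωB97M-V/def2-TZVP//B3LYP-D3(BJ)/def2-SVP in the gas phase came out 3.5 kcal/mol too low. Across the whole step, the blind forecast of -17.0 kcal/mol for the reaction energy in electronic energy between the separate, relaxed molecules of the two sides at ωB97M-V/def2-TZVP//B3LYP-D3(BJ)/def2-SVP in the gas phase came out 2.8 kcal/mol too low.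

Next we walk through the kinds of energy. Going from electronic energy to electronic energy with zero-point energy at B3LYP-D3(BJ)/def2-SVP in the gas phase lowers the barrier, counted from the reactant at its lowest located minimum, by 1.6 kcal/mol. The enthalpy of activation is the enthalpy of the saddle point minus that of the reactant, thermal terms included. Going from electronic energy to enthalpy at B3LYP-D3(BJ)/def2-SVP in the gas phase lowers the barrier, counted from the reactant at its lowest located minimum, by 1.9 kcal/mol. For the harmonic free energy, going from electronic energy to free energy (harmonic, 1 atm) at B3LYP-D3(BJ)/def2-SVP in the gas phase moves the barrier, counted from the reactant at its lowest located minimum, by 0.2 kcal/mol, which counts as about the same. With the low modes treated after Grimme we get a barrier in free energy (low modes after Grimme, 1 atm) above the reactant at its lowest located minimum at ωB97M-V/def2-TZVP//B3LYP-D3(BJ)/def2-SVP in the gas phase that comes to 31.6 kcal/mol, and at the other standard state a barrier in free energy (low modes after Grimme, 1 M) above the reactant at its lowest located minimum at ωB97M-V/def2-TZVP//B3LYP-D3(BJ)/def2-SVP in the gas phase that comes to 31.6 kcal/mol.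

Then the same geometries at other levels: the barrier in electronic energy above the reactant at its lowest located minimum in the gas phase, always with the saddle point and the minima on both sides as optimised at B3LYP-D3(BJ)/def2-SVP, comes to 22.3 kcal/mol at B3LYP-D3(BJ)/def2-SVP, 21.4 kcal/mol at B3LYP-D3(BJ)/6-31G(d), 29.4 kcal/mol at ωB97X-D/6-311+G(d,p) and 32.5 kcal/mol at ωB97M-V/def2-TZVP. Against the geometry's own level, going from B3LYP-D3(BJ)/def2-SVP to ωB97X-D/6-311+G(d,p)//B3LYP-D3(BJ)/def2-SVP, in electronic energy in the gas phase, raises the barrier, counted from the reactant at its lowest located minimum, by 7.1 kcal/mol. Also, going from B3LYP-D3(BJ)/def2-SVP to B3LYP-D3(BJ)/6-31G(d)//B3LYP-D3(BJ)/def2-SVP, in electronic energy in the gas phase, moves the barrier, counted from the reactant at its lowest located minimum, by 0.9 kcal/mol, which counts as about the same.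

The media come at the end. Going from the gas phase to the SMD (solvation model based on density) continuum model of toluene at B3LYP-D3(BJ)/def2-SVP, in electronic energy, moves the barrier, counted from the reactant at its lowest located minimum, by 0.4 kcal/mol, which counts as about the same. With acetonitrile, going from the gas phase to the SMD (solvation model based on density) continuum model of acetonitrile at B3LYP-D3(BJ)/def2-SVP, in electronic energy, lowers the barrier, counted from the reactant at its lowest located minimum, by 1.5 kcal/mol.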